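In `C[C:9]1=[CH:2][CH:8]=[C:5](c2ccncc2)[CH2:1][S:7](=O)(=O)[CH2:3]1>>C[C:9](/[CH:2]=[CH:8]\[C:5](c1ccncc1)=[CH2:1])=[CH2:3].O=[S:7]=O`, the bonds to break are C1-S7 and C3-S7, and the bonds to make are the double bonds C1-C5, C8-C2 and C9-C3.

As drawn, from left to right, this step is a cheletropic loss of sulfur dioxide from a 2,7-dihydrothiepine 1,1-dioxide to a hexa-1,3,5-triene whose middle double bond is cis along the chain.

The reactant is a seven-membered ring. S7 is bonded in that ring to C1 and C3 and carries two oxygens, each by a drawn double bond. C1 and C3 each carry two hydrogens. C1 is bonded to C5, which carries a pyridine ring joined through the carbon opposite the ring nitrogen. C3 is bonded to C9, which carries a methyl group. Between C5 and C9 the ring runs through C8 and C2, each with one hydrogen. In the reactant the double bonds are drawn at C5-C8 and C2-C9, and on the product side each of these drops to a single bond.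

Loss of the two bonds to S7 opens the ring, and its atoms divide between two molecules. The organic product `[CH2:3]=[C:9](C)/[CH:2]=[CH:8]\[C:5](=[CH2:1])c1ccncc1` is an open chain of six carbons, in the order C1, C5, C8, C2, C9, C3, with a methylene end at C1 and another at C3. The other product `O=[S:7]=O` is sulfur dioxide, made up of S7 and its two oxygens.

The geometries come from B3LYP-D3(BJ)/def2-SVP and stay the same at both levels; all energies are electronic energies in the gas phase; reaction energies are differences between the separate, relaxed molecules of the two sides.

For this step the calculation gives a reaction energy of 12.9 kcal/mol at B3LYP/def2-SVP and of 22.2 kcal/mol at B3LYP-D3(BJ)/def2-SVP; that is a shift of +9.3 kcal/mol.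

Within the class, over 137 counted steps, shifts run from +8.4 kcal/mol to +9.9 kcal/mol in eight cases of ten, with a median of +8.9 kcal/mol; this step is among those counted and lies inside that span.

For a further step in this class, add 8.9 kcal/mol to its reaction energy at B3LYP/def2-SVP to estimate the one at B3LYP-D3(BJ)/def2-SVP, allowing 1.0 kcal/mol (how far that span reaches from its median); the margin is on the shift between the two levels alone, not on how accurate either level is.

On this step: 12.9 kcal/mol plus 8.9 kcal/mol gives 21.8 kcal/mol; the value computed at B3LYP-D3(BJ)/def2-SVP is 22.2 kcal/mol; the difference, 0.4 kcal/mol, is inside the margin.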